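Two bonds have to form in `CC[CH:9]=[N+:4]=[N-:8].COC[C:1]#[CH:2]>>CC[C@H:9]1[N:4]=[N:8][CH:2]=[C:1]1COC`: C9-C1 and N8-C2. Each joins one end of the chain C9, N4, N8 to one end of the alkyne unit C1, C2. No bond breaks outright as drawn: C9-N4 drops to a single bond, and C1-C2, a triple bond in `[CH:2]#[C:1]COC`, stands as a double bond in `CC[C@H:9]1[N:4]=[N:8][CH:2]=[C:1]1COC`. The atoms C9, N4, N8, C2 and C1 make up a five-membered ring in the drawn product, and the formal charges on N4 and N8 in `CC[CH:9]=[N+:4]=[N-:8]` are gone. The ethyl group stays on C9 and the methoxymethyl group on C1.

As drawn, from left to right, this step is a 1,3-dipolar cycloaddition of a diazo compound to an alkyne.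

How high is the barrier of this one saddle point? How far does the number move when the kind of energy, the level of theory or the surrounding medium is changed? Throughout, energies are given in electronic energy at ωB97M-V/def2-TZVP//B3LYP-D3(BJ)/def2-SVP in the gas phase and a barrier is counted from the separated molecules, unless something else is named. For the saddle point the calculation gives a barrier of 13.6 kcal/mol at ωB97M-V/def2-TZVP//B3LYP-D3(BJ)/def2-SVP in the gas phase, in electronic energy, above the separated molecules.

The kinds of energy come next, one at a time. Zero-point energy brings a barrier of 14.7 kcal/mol at ωB97M-V/def2-TZVP//B3LYP-D3(BJ)/def2-SVP in the gas phase, in electronic energy with zero-point energy, above the separated molecules. Enthalpy stands at a barrier of 14.1 kcal/mol at ωB97M-V/def2-TZVP//B3LYP-D3(BJ)/def2-SVP in the gas phase, in enthalpy, above the separated molecules. The free energy of activation is the difference in Gibbs free energy between the saddle point and the separated molecules in the chosen standard state. With free energy, the saddle point lies at a barrier of 27.1 kcal/mol at ωB97M-V/def2-TZVP//B3LYP-D3(BJ)/def2-SVP in the gas phase, in free energy (harmonic, 1 atm), above the separated molecules. Treating the low modes after Grimme gives a barrier of 27.5 kcal/mol at ωB97M-V/def2-TZVP//B3LYP-D3(BJ)/def2-SVP in the gas phase, in free energy (low modes after Grimme, 1 atm), above the separated molecules. The other standard state gives a barrier of 25.2 kcal/mol at ωB97M-V/def2-TZVP//B3LYP-D3(BJ)/def2-SVP in the gas phase, in free energy (harmonic, 1 M), above the separated molecules. Beside it stands a barrier of 25.7 kcal/mol at ωB97M-V/def2-TZVP//B3LYP-D3(BJ)/def2-SVP in the gas phase, in free energy (low modes after Grimme, 1 M), above the separated molecules.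

What does the level of theory do to the number? Back in electronic energy, keeping the structures of the saddle point and of the minima on both sides as B3LYP-D3(BJ)/def2-SVP gave them, the barrier in electronic energy above the separated molecules in the gas phase is 10.3 kcal/mol at B3LYP-D3(BJ)/def2-SVP, 11.2 kcal/mol at PBE0-D3(BJ)/def2-TZVP, 13.2 kcal/mol at ωB97X-D/def2-SVP and 13.6 kcal/mol at ωB97M-V/def2-TZVP. Against the geometry's own level, going from B3LYP-D3(BJ)/def2-SVP to PBE0-D3(BJ)/def2-TZVP//B3LYP-D3(BJ)/def2-SVP, in electronic energy in the gas phase, moves the barrier, counted from the separated molecules, by 0.9 kcal/mol: the two values count as about the same. In the same comparison, going from B3LYP-D3(BJ)/def2-SVP to ωB97X-D/def2-SVP//B3LYP-D3(BJ)/def2-SVP, in electronic energy in the gas phase, raises the barrier, counted from the separated molecules, by 2.9 kcal/mol.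

Two solvents remain, each treated with two continuum models. For the first solvent, the barrier, counted from the separated molecules, moves by 0.7 kcal/mol on the way from the gas phase into a conductor-like polarizable continuum model of acetonitrile, at B3LYP-D3(BJ)/def2-SVP, in electronic energy: the two values count as about the same; the barrier, counted from the separated molecules, moves by 0.2 kcal/mol on the way from the gas phase into the SMD (solvation model based on density) continuum model of acetonitrile, at B3LYP-D3(BJ)/def2-SVP, in electronic energy: the two values count as about the same. For the second solvent, the barrier, counted from the separated molecules, moves by 0.5 kcal/mol on the way from the gas phase into a conductor-like polarizable continuum model of toluene, at B3LYP-D3(BJ)/def2-SVP, in electronic energy: the two values count as about the same; the barrier, counted from the separated molecules, moves by 0.3 kcal/mol on the way from the gas phase into the SMD (solvation model based on density) continuum model of toluene, at B3LYP-D3(BJ)/def2-SVP, in electronic energy: the two values count as about the same.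

Where does the step lead? The step has a reaction energy of -53.1 kcal/mol at B3LYP-D3(BJ)/def2-SVP in the gas phase, in electronic energy, between the minima at the two ends of the path. The path ends with a reaction energy of -56.0 kcal/mol at ωB97M-V/def2-TZVP//B3LYP-D3(BJ)/def2-SVP in the gas phase, in electronic energy, between the minima at the two ends of the path.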